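In the step drawn as `C/[N:9]=[C:2](\c1ccc(-c2ccc(Br)cc2)cc1)[N:7]=[N+:1]=[N-:8]>>C[n:9]1[c:2](-c2ccc(-c3ccc(Br)cc3)cc2)[n:7][n:1][n:8]1`, a methyl group sits on N9, and a para-linked biphenyl group, with bromine at the para position of its outer ring, sits on C2. As drawn, from left to right, this step is an azide-tetrazole ring closure.

The reactant, `C/[N:9]=[C:2](/[N:7]=[N+:1]=[N-:8])c1ccc(-c2ccc(Br)cc2)cc1`, is an imidoyl azide. C2 is drawn with a double bond to N9 and a single bond to N7, and N7, N1 and N8 make up an open azide chain in which N1 carries a formal positive charge and N8 a formal negative charge. The imine nitrogen N9 and the terminal azide nitrogen N8 are the two ends of a five-atom chain that runs N9, C2, N7, N1, N8. The product, `C[n:9]1[n:8][n:1][n:7][c:2]1-c1ccc(-c2ccc(Br)cc2)cc1`, is a tetrazole, drawn with no formal charges. Its ring has five members, four of them nitrogen and one carbon. Each side holds one molecule, of the same composition, with no atom entering or leaving. The one new bond is N9-N8, which forms between the two ends of that chain and closes the ring. No bond is drawn as breaking. C2-N7 gains double-bond character, and N9-C2 and N7-N1, drawn double in the reactant, drop to single bonds when the ring is written with localised bonds. The formal charges on N1 and N8 are gone on the product side.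

Everything here is at B3LYP-D3(BJ)/def2-SVP in the gas phase, the geometries and harmonic frequencies too; throughout this class one molecule becomes another; the two reaction energies told here are taken between the reactant and the product, each at its lowest located minimum, as the product side's energy less the reactant side's; free energies are for ideal gases at 298.15 K, each species at 1 atm. This step has an electronic reaction energy of -18.1 kcal/mol; in free energy it stands at -15.6 kcal/mol: a correction of +2.5 kcal/mol. +1.5 kcal/mol is the entropy term by itself: with the count of molecules unchanged, translation carries over and rotation nearly so; the rest of the correction, +1.0 kcal/mol, is zero-point energy and thermal enthalpy. Taking every class together, over 14,077 computed steps in which one molecule becomes another, none larger than 26 non-hydrogen atoms, the correction has a median of 0.0 kcal/mol, and four in five lie between -1.7 kcal/mol and +2.8 kcal/mol; so a step of no known class is estimated by its electronic reaction energy unchanged, with 2.8 kcal/mol as the margin. For the 401 steps counted in this class alone the correction has a median of +2.2 kcal/mol and spans +1.9 kcal/mol to +2.7 kcal/mol in four cases of five; this step's own correction lies inside that range. The class's rule gives a further step's reaction energy in free energy as its electronic reaction energy plus 2.2 kcal/mol, give or take 0.5 kcal/mol, that range's farthest reach from its median; neither margin says how accurate a reaction energy is at this level: each measures the spread of the correction. On this step the coarser rule adds nothing: -18.1 kcal/mol against -15.6 kcal/mol computed, 2.5 kcal/mol apart, inside the coarser rule's margin of 2.8 kcal/mol. By the class's rule the estimate is -18.1 kcal/mol plus 2.2 kcal/mol, or -15.9 kcal/mol: a gap of 0.3 kcal/mol to the computed -15.6 kcal/mol, inside that rule's margin of 0.5 kcal/mol; of the two the class's rule lands nearer.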